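A: Take `C/N=C/O[CH2:9][CH2:4][OH:5]` and `O=CN[CH2:9][CH2:4][OH:5]`. Each is a two-carbon chain with the hydroxyl oxygen O5 on C4. One carries on C9 the oxygen of the (methylimino)methoxy (trans) group, the other the nitrogen of the formamido group. That group on C9 is the one change.

B: What happens to these two molecules?

A: The two reactions are `C/N=C/O[CH2:9][CH2:4][OH:5]>>C/N=C/O[CH2:9][CH:4]=[O:5].[H][H]` and `O=CN[CH2:9][CH2:4][OH:5]>>[H][H].O=CN[CH2:9][CH:4]=[O:5]`. H5 leaves O5 and H9 leaves C9, and the two join as dihydrogen. H4 moves from C4 to C9, and C4-O5 rises to a double bond. The reacting atoms form a ring of six atoms at the transition state. C9 loses one bond and gains one, and the varied group stands on that reacting atom.

B: What would one expect from the structures alone?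

A: The forecaster reasoned that the barrier should depend on how well the transition state tolerates electron deficiency at C9. It thought a nitrogen lone pair should be a better donor into that carbon than an oxygen lone pair. It expected the oxygen to pull density away from C9 and to make the loss of H9 and the arrival of H4 costlier. It expected the formamido member to have the lower barrier. It also guessed a size for the gap between the two.

B: The order of the two barriers?

A: Barriers are counted from the minimum at the reactant end of the path; unless something else is named they are given in electronic energy, in the gas phase, at ωB97M-V/def2-TZVP//B3LYP-D3(BJ)/def2-SVP. The blind forecast that the formamido member would have the lower barrier holds: the barrier in electronic energy above the minimum at the reactant end of the path at ωB97M-V/def2-TZVP//B3LYP-D3(BJ)/def2-SVP in the gas phase for the formamido member, 91.2 kcal/mol, is lower than that for the (methylimino)methoxy (trans) member, 96.5 kcal/mol.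

B: How wide is the gap?

A: In the calculation, the barrier in electronic energy above the minimum at the reactant end of the path at ωB97M-V/def2-TZVP//B3LYP-D3(BJ)/def2-SVP in the gas phase of the (methylimino)methoxy (trans) member lies 5.3 kcal/mol above that of the formamido member. As to that gap, the blind forecast of 2.0 kcal/mol for the gap by which the formamido member would lie below the other, both barriers taken in electronic energy above the minimum at the reactant end of the path at ωB97M-V/def2-TZVP//B3LYP-D3(BJ)/def2-SVP in the gas phase, came out 3.3 kcal/mol too small.

B: Now the transition states. The group stands on C9, and two bonds there are changing. Which do you take up?

A: Those two, C9-H9 and C9-H4. By bond order is meant the Wiberg bond order in the IAO basis, at B3LYP-D3(BJ)/def2-SVP. For the bond that breaks at C9, the share of its change in bond order that C9-H9 has made at the transition state of the formamido member, 88%, and that at the transition state of the (methylimino)methoxy (trans) member, 85%, are about the same. For the bond that forms there, the share of its change in bond order that C9-H4 has made at the transition state of the formamido member, 16%, and that at the transition state of the (methylimino)methoxy (trans) member, 19%, are about the same. Within each member, C9-H9 is further along than C9-H4 at the transition state of the formamido member, and at the transition state of the (methylimino)methoxy (trans) member, C9-H4 is less advanced than C9-H9.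

B: And C4, where H4 departs?

A: At that carbon, the share of its change in bond order that C4-H4 has made at the transition state of the formamido member, 22%, and that at the transition state of the (methylimino)methoxy (trans) member, 25%, are about the same. C9-H9 is further along than C4-H4 at the transition state of the formamido member, and at the transition state of the (methylimino)methoxy (trans) member, C4-H4 is less advanced than C9-H9.

B: The hydroxyl hydrogen and the new dihydrogen?

A: On the oxygen, the share of its change in bond order that O5-H5 has made at the transition state of the formamido member, 81%, and that at the transition state of the (methylimino)methoxy (trans) member, 79%, are about the same. Between H5 and H9, the share of its change in bond order that H5-H9 has made at the transition state of the formamido member, 79%, and the share of its change in bond order that H9-H5 has made at the transition state of the (methylimino)methoxy (trans) member, 77%, are about the same. At the transition state of the formamido member, O5-H5 and H5-H9 are about equally far along, and O5-H5 and H9-H5 are about equally far along at the transition state of the (methylimino)methoxy (trans) member.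

B: How evenly do the bonds change across the step?

A: Across all of them, the mean share of their change in bond order that the several forming and breaking bonds have made at the transition state of the formamido member, 57%, and that at the transition state of the (methylimino)methoxy (trans) member, 57%, are about the same. On evenness, the synchronicity at the transition state of the formamido member, 0.67, and that at the transition state of the (methylimino)methoxy (trans) member, 0.69, are about the same. Along the path, the transition state is central in both members.

B: Where does the step end?

A: The reaction energy in electronic energy between the minima at the two ends of the path at ωB97M-V/def2-TZVP//B3LYP-D3(BJ)/def2-SVP in the gas phase for the formamido member, 23.7 kcal/mol, and that for the (methylimino)methoxy (trans) member, 24.5 kcal/mol, are about the same.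

B: And the barriers at the geometry's own level?

A: The formamido member has a barrier of 83.9 kcal/mol in electronic energy above the minimum at the reactant end of the path at B3LYP-D3(BJ)/def2-SVP in the gas phase for the formamido member. The (methylimino)methoxy (trans) member has a barrier of 89.8 kcal/mol in electronic energy above the minimum at the reactant end of the path at B3LYP-D3(BJ)/def2-SVP in the gas phase for the (methylimino)methoxy (trans) member.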